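The tert-butoxy member: `CC[O:2][C@@:8]1(COC(C)(C)C)[N:5]=[N:9]1>>CC[O:2][C:8]COC(C)(C)C.[N:5]#[N:9]`. The isobutyl member: `CC[O:2][C@:8]1(CCC(C)C)[N:5]=[N:9]1>>CC[O:2][C:8]CCC(C)C.[N:5]#[N:9]`. The two reactions drawn here belong to one class: read from left to right, each is a loss of dinitrogen from a diazirine to a carbene.

One group separates the two structures: the methylene on the ring carbon C8 carries a tert-butoxy group in the tert-butoxy member and an isobutyl group in the isobutyl member. Everything else is shared. Each reactant is a diazirine, a three-membered ring of one carbon and two nitrogens. The ring carbon is C8; the nitrogens are N5 and N9, joined to each other by a double bond. Outside the ring, C8 holds an ethoxy group, bound through O2, and the methylene of the side chain. The changed group sits on that methylene, and the methylene sits on C8, so the group stands one atom away from the reacting carbon. In the tert-butoxy member, the atom on the methylene is the group's oxygen; in the isobutyl member, it is a carbon. In both reactions, C8-N5 and C8-N9 break in the same step, and no new bond is drawn between separate atoms. N5 and N9 leave as dinitrogen, drawn with a triple bond. The other product is the carbene, in which C8 keeps two bonds, one to O2 and one to the methylene, with the side chain intact.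

The numbers compared are barriers at B3LYP-D3(BJ)/def2-SVP in the gas phase; both kinds of energy rest on the geometries computed at B3LYP-D3(BJ)/def2-SVP, and the harmonic frequencies are computed there too; at 1.0 kcal/mol or less a gap counts as too close to call; either member's barrier starts from the reactant at its lowest located minimum; the free energies are for 298.15 K, each molecule taken as an ideal gas at 1 atm. The tert-butoxy member comes to a barrier of 25.6 kcal/mol in electronic energy, the isobutyl member to one of 27.6 kcal/mol, a gap of 2.0 kcal/mol with the tert-butoxy member as the lower. In free energy, the tert-butoxy member has a barrier of 22.2 kcal/mol and the isobutyl member one of 25.1 kcal/mol; the gap is 2.9 kcal/mol, and the lower barrier is the tert-butoxy member's. From electronic energy to free energy the tert-butoxy member's barrier moves by -3.4 kcal/mol and the isobutyl member's by -2.5 kcal/mol: the gap (the isobutyl member's barrier less the tert-butoxy member's) goes from +2.0 kcal/mol to +2.9 kcal/mol and so moves by 0.9 kcal/mol. Across 102 counted pairs of 78 reactions in this class, the median size of a barrier's move is 2.3 kcal/mol, that of a gap's move 0.5 kcal/mol; 1.2 kcal/mol or less is the move of eight gaps in ten; where the gap is called in electronic energy, in 60 pairs, the order holds in free energy in 50, turns in none and is too close to call in 10; this pair is among those counted. For a further pair of this class, the gap in free energy is estimated as the gap in electronic energy, plus or minus 1.2 kcal/mol in eight cases of ten; the barriers themselves move at least twice as far: 2.3 kcal/mol in the median against 0.5 kcal/mol; these numbers are on the change of the kind of energy alone, not on how true the harmonic treatment is. For this pair the gap's move is 0.9 kcal/mol: within the 1.2 kcal/mol that covers eight cases of ten; and the order stands: the lower barrier is the tert-butoxy member's in electronic energy and in free energy.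

How often such an estimate holds was counted on some computed cases of the class; for further cases it may hold less often.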